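Start with the groups in `COB(OC)[C@@H]1C[C@@:7]2(C)[N:6]=[N:1][C@@H:9]1[N:3]=[N:8]2>>COB(OC)[C@@H]1C[C:7](C)=[N:6][N:1]=[CH:9]1.[N:3]#[N:8]`. C7 carries a methyl group and C9 a single hydrogen. The carbon next to C9 bears a dimethoxyboryl group and one hydrogen, and the carbon next to C7 is a methylene. These two neighbouring carbons make up one of three links between C7 and C9. Another link runs through N6 and N1, which share a double bond, with N6 on C7 and N1 on C9. The remaining link runs through N8 and N3, also doubly bonded, with N8 on C7 and N3 on C9. Any two of these links make a ring of six atoms. None of the four nitrogens carries a hydrogen or a group of its own. In the reaction, the link through N8 and N3 comes away from the carbons: C7-N8 breaks and N3-C9 breaks. N8-N3 rises to a triple bond, and a molecule of dinitrogen leaves. In the part left behind, C7-N6 rises to a double bond, C9-N1 rises to a double bond, and N1-N6 drops to a single bond. The new product keeps one ring of six atoms.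

A card (the numbers of one class's reactions, counted together) of this reaction's class rests on 49 reactions that we have computed ourselves; each is, as drawn, a retro-Diels-Alder loss of dinitrogen from the bridged adduct of an azine and an alkene or allene; all of them start from the adduct of 3-methyl-1,2,4,5-tetrazine, pyridazine or a 1,2,4-triazine, and a monosubstituted alkene, an (E)-1,2-disubstituted alkene, a 1,1-disubstituted or trisubstituted alkene, or a cyclopropene; in all they have 14 to 17 non-hydrogen atoms. A barrier counts from the minimum at the reactant end of the path; all energies are electronic, at ωB97M-V/def2-TZVP//B3LYP-D3(BJ)/def2-SVP in the gas phase. The card's barriers have a median of 11.2 kcal/mol; eight of ten lie between 9.3 kcal/mol and 12.3 kcal/mol. Tried on its own members, each left out in turn, the median of the others misses the calculated barrier by 1.3 kcal/mol on the mean; 88% of these estimates lie within two kcal/mol. This reaction's own estimate, made without it, is 10.9 kcal/mol. This reaction's own calculation finds a barrier of 13.2 kcal/mol. Of the card's barriers eight in ten fill a range, and this one lies over its upper end. The estimate stands 2.3 kcal/mol too low, which is larger than the 1.3 kcal/mol that the card errs by on the mean. Of the two breaking bonds the card counts, in each reaction, the shorter and the longer; at the saddle point, the shorter breaking bond (N3-C9 here) measures 1.77 Å to 1.82 Å in eight of ten of the card's reactions, 1.80 Å by the card's estimate and 1.80 Å in the calculation; the longer breaking bond (C7-N8 here) measures 1.81 Å to 1.86 Å in eight of ten of the card's reactions, 1.83 Å by the card's estimate and 1.83 Å in the calculation.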